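`CC(=O)N[CH2:6][CH2:5][Se@@:8](C)=[O:7]>>CC(=O)N[CH:6]=[CH2:5].C[Se:8][OH:7]`

`C[Si](C)(C)O[CH2:6][CH2:5][Se@@:8](C)=[O:7]>>C[Se:8][OH:7].C[Si](C)(C)O[CH:6]=[CH2:5]`

One class holds both reactions shown: taken from left to right as drawn, either one is a selenoxide syn elimination.

One group separates the two structures: the acetamido member bears an acetamido group on C6, joined through its nitrogen, where the trimethylsiloxy member bears a trimethylsiloxy group, joined through its oxygen. The left-hand side of each reaction holds one molecule, a selenoxide. In it C6 carries H6 and is bonded to C5, C5 is bonded to Se8, and Se8 carries a methyl group and a doubly bonded O7. The right-hand side holds two molecules. One is the alkene that contains C6 and C5; the other contains Se8 with its methyl group, O7 on Se8, and the former H6 on O7. The changes between the two sides are the same for both members. The H6-O7 bond forms, the H6-C6 bond breaks and the C5-Se8 bond breaks. C6-C5 rises to a double bond. The bond between selenium and oxygen is drawn double on the left-hand side and single on the right-hand side. The changed group sits on C6, an atom whose bonds change, on both sides. On the left-hand side its attaching atom lies two bonds from C5 and three from Se8. On the right-hand side the group stands at one end of the double bond, in a separate molecule from Se8.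

The same structures, those optimised in the gas phase, are used in both media; a difference of 1.0 kcal/mol or less is too close to call; above that, the lower reaction energy is the more negative or less positive one; either member's reaction energy is a difference between the separate, relaxed molecules of the two sides: right-hand side less left-hand side; the level B3LYP-D3(BJ)/def2-SVP and electronic energy are common to the four reaction energies.

In the gas phase, 0.1 kcal/mol is computed as the reaction energy of the acetamido member, 2.8 kcal/mol as that of the trimethylsiloxy member; the acetamido member's reaction energy is the lower of the two, by 2.7 kcal/mol.

For the reaction energy in a conductor-like polarizable continuum model of acetonitrile the calculation returns 0.4 kcal/mol for the acetamido member and 2.5 kcal/mol for the trimethylsiloxy member; the acetamido member's reaction energy is the lower of the two, by 2.1 kcal/mol.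

Subtracting the acetamido member's reaction energy from the trimethylsiloxy member's gives the energy of a formal exchange: the trimethylsiloxy member's reaction forwards, the acetamido member's backwards.

Between the gas phase and the conductor-like model of acetonitrile the shifts in reaction energy are +0.3 kcal/mol for the acetamido member, -0.3 kcal/mol for the trimethylsiloxy member; the difference reads +2.7 kcal/mol in the gas phase and +2.1 kcal/mol in the conductor-like model of acetonitrile and so changes by 0.6 kcal/mol.

For this class the count runs over 67 pairs, which draw on 71 reactions: a pair's difference changes by a median of 1.1 kcal/mol, against 1.1 kcal/mol for a reaction energy alone, both as sizes; in eight pairs out of ten the change is 1.7 kcal/mol or less; 49 pairs can be ranked in the gas phase, and in the conductor-like model of acetonitrile the ranking is unchanged in 40, reversed in none and lost, as too close, in 9; the pairs counted for the class include this pair.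

For a pair of the class that was not counted, take the difference as it stands in the gas phase and use that value in the conductor-like model of acetonitrile: eight pairs out of ten stay within 1.7 kcal/mol; in 40 of the 49 ranked pairs the lower member stays the same; in this class one reaction energy alone shifts no more than a difference changes: 1.1 kcal/mol against 1.1 kcal/mol in the median; agreement between the two settings is counted; the accuracy of the continuum model is a separate matter.

In this pair the difference changes by 0.6 kcal/mol, within the rule's 1.7 kcal/mol; and the acetamido member keeps the lower reaction energy from the gas phase to the conductor-like model of acetonitrile.

How often such an estimate holds was counted on some computed cases of the class; for further cases it may hold less often.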